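Question: for the addition of `[CH2:6]=[CH:8]C#N` to `COC(=O)[C:2](C#N)=[N+:4]=[N-:5]`, trace the bond changes along the computed path, locate the transition state and give the barrier.

Answer. The reacting atoms form a ring of five atoms: C2, N4 and N5 from the diazo compound, C8 and C6 from the alkene. With labels the reaction is `COC(=O)[C:2](C#N)=[N+:4]=[N-:5].N#C[CH:8]=[CH2:6]>>COC(=O)[C@:2]1(C#N)[N:4]=[N:5][C@@H:8](C#N)[CH2:6]1`. In the diazo partner, C2 carries the methyl ester group and a cyano group and is drawn with a double bond to N4, which bears the formal positive charge; the terminal N5 bears the formal negative charge. In the alkene, C8 carries a cyano group and one hydrogen, and C6 is the methylene end. Two bonds form. C2-C6 forms between the substituted diazo carbon and the methylene end. N5-C8 forms between the terminal nitrogen and the carbon with the cyano group. Inside the ring, C2-N4 drops to a single bond and C6-C8 drops to a single bond. The drawn product `COC(=O)[C@@:2]1(C#N)[CH2:6][C@H:8](C#N)[N:5]=[N:4]1` keeps a double bond between the two nitrogen atoms, and both C2 and C8 become stereocentres.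

Three things are open. Does the path pass through any resting point between the two partners and the ring? Where on the path does the energy reach its top, and what do the two new bonds look like there? How high is that top?

Two conventions are needed for what comes next. For the bonds, by bond order is meant the Wiberg bond order in the IAO basis. For the energies, unless something else is named, an energy here is an electronic energy at B3LYP-D3(BJ)/def2-SVP in the gas phase, and a barrier is counted from the complex of the two partners.

On the course of the path as a whole, the path runs in one stage.

Now to the top of the profile. The things to look at there are the two contacts that close the ring, C2-C6 on the carbon side and N5-C8 on the nitrogen side, each with its length and its bond order. In the calculation, at 44% of the stretch of the path in which the bonds change the electronic energy at B3LYP-D3(BJ)/def2-SVP in the gas phase is 23.6 kcal/mol above the complex of the two partners, with C2-C6 at 2.12 Å (bond order 0.42), N5-C8 at 2.20 Å (0.34). This point is the saddle point itself: the transition state comes at 44% of the stretch of the path in which the bonds change. As to its character, judged by how far the bond changes have come, the transition state is early.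

How do the two new bonds progress through the stretch? For the carbon-carbon contact, C2-C6 reaches half of its change at 48% of the stretch of the path in which the bonds change. For the nitrogen-carbon contact, N5-C8 reaches half of its change at 55% of that stretch.

Next, the product end of the stretch. What to look at here is again the pair of ring-closing contacts, and where the energy stands relative to the starting complex. The computed path shows that at 96% of the stretch of the path in which the bonds change the electronic energy at B3LYP-D3(BJ)/def2-SVP in the gas phase is 2.2 kcal/mol below the complex of the two partners, with C2-C6 at 1.59 Å (bond order 0.93), N5-C8 at 1.66 Å (0.86).

That leaves the height of the barrier. The path's own level yields a 23.6 kcal/mol barrier in electronic energy above the complex of the two partners at B3LYP-D3(BJ)/def2-SVP in the gas phase. A single-point energy on the same geometries gives a 26.1 kcal/mol barrier in electronic energy above the complex of the two partners at ωB97M-V/def2-TZVP//B3LYP-D3(BJ)/def2-SVP in the gas phase.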